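Which bonds have to be made and broken in `C[Si](C)(C)[C:6]([CH:3]=[CH2:4])=[CH2:2].FC(F)[CH:8]=[O:5]>>C[Si](C)(C)[C:6]1=[CH:3][CH2:4][O:5][C@@H:8](C(F)F)[CH2:2]1`? C2-C8 forms and C4-O5 forms. C8-O5 drops to a single bond, C2-C6 drops to a single bond, C3-C4 drops to a single bond, and C6-C3 rises to a double bond. What is drawn as lost outright? Nothing: every atom of both molecules ends up in the product. The trimethylsilyl group stays on C6, the difluoromethyl group stays on C8, and the product holds a ring of six atoms through C2, C8, O5, C4, C3 and C6.

The step drawn here, read from left to right, is a hetero-Diels-Alder reaction of a diene with a heterodienophile.

A careful reader asks which structures any energy belongs to. In the calculation the reacting atoms form a ring of six atoms at the saddle point, in the exo arrangement, with difluoromethyl as the reference group. That saddle point and the minima on both sides were optimised at B3LYP-D3(BJ)/def2-SVP; B3LYP-D3(BJ)/def2-TZVP and PBE0-D3(BJ)/def2-TZVP are single points on those geometries.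

Three questions stay open. How far does the barrier differ when the basis set alone changes? How far does it differ when the functional changes too? And do the reaction energies differ from level to level by the same amounts?

One convention has to be fixed: the level is B3LYP-D3(BJ)/def2-SVP in the gas phase, the energies are given in electronic energy and a barrier is counted from the separated molecules, unless something else is named.

Take the change of basis set, with the functional kept. With B3LYP-D3(BJ)/def2-SVP as the reference, B3LYP-D3(BJ)/def2-TZVP//B3LYP-D3(BJ)/def2-SVP gives a barrier, counted from the separated molecules, that is 4.8 kcal/mol higher, in electronic energy in the gas phase. The other single point changes the functional along with the basis set. With B3LYP-D3(BJ)/def2-SVP as the reference, PBE0-D3(BJ)/def2-TZVP//B3LYP-D3(BJ)/def2-SVP gives a barrier, counted from the separated molecules, that is 2.1 kcal/mol higher, in electronic energy in the gas phase.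

What remains to be known is the height of the barrier itself at each level. The barrier in electronic energy above the separated molecules in the gas phase, always with the saddle point and the minima on both sides as optimised at B3LYP-D3(BJ)/def2-SVP, comes to 11.3 kcal/mol at B3LYP-D3(BJ)/def2-SVP, 16.1 kcal/mol at B3LYP-D3(BJ)/def2-TZVP and 13.4 kcal/mol at PBE0-D3(BJ)/def2-TZVP.

What, then, of the energy of the whole step, from the reactants to the product? The level of the geometry has a -35.9 kcal/mol reaction energy at B3LYP-D3(BJ)/def2-SVP in the gas phase, in electronic energy, between the separate, relaxed molecules of the two sides. The first single point brings a -27.3 kcal/mol reaction energy at B3LYP-D3(BJ)/def2-TZVP//B3LYP-D3(BJ)/def2-SVP in the gas phase, in electronic energy, between the separate, relaxed molecules of the two sides. The second single point brings a -37.6 kcal/mol reaction energy at PBE0-D3(BJ)/def2-TZVP//B3LYP-D3(BJ)/def2-SVP in the gas phase, in electronic energy, between the separate, relaxed molecules of the two sides.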